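`[CH:1]#[N+:2][S-:7].C[C:8](C)=[CH:3]c1ccc(Br)cc1>>C[C:8]1(C)[S:7][N:2]=[CH:1][C@H:3]1c1ccc(Br)cc1`

`[CH:1]#[N+:2][S-:7].C[C:8](C)=[CH:3]c1c(F)c(F)c(F)c(F)c1F>>C[C:8]1(C)[S:7][N:2]=[CH:1][C@@H:3]1c1c(F)c(F)c(F)c(F)c1F`

One class holds both reactions shown: taken from left to right as drawn, either one is a 1,3-dipolar cycloaddition of a nitrile sulfide to an alkene.

The left-hand side of both the 4-bromophenyl member and the pentafluorophenyl member holds the same nitrile sulfide: C1 carries one hydrogen and a triple bond to N2, and N2 is bonded to S7, with a formal plus charge on N2 and a formal minus charge on S7. Beside it stands an alkene with a double bond between C3 and C8. C8 carries two methyl groups, and C3 carries one hydrogen and an aryl ring. The right-hand side of each member is one molecule with a five-membered ring of one sulfur, one nitrogen and three carbons. Read round that ring, the atoms are S7, N2, C1, C3 and C8. The two new bonds are C1-C3 and S7-C8, in both members. No bond between the labelled atoms is lost outright. C3-C8 drops to a single bond. C1-N2 drops to a double bond. The formal charges on N2 and S7 are gone on the right-hand side.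

One group differs between the members: the aryl ring on C3. In the 4-bromophenyl member it is a benzene ring with bromine opposite the point of attachment; in the pentafluorophenyl member it is a benzene ring with fluorine on all five remaining positions. On the left-hand side this group sits directly on C3, an alkene carbon. On the right-hand side it sits on C3 as well, now a ring carbon bonded to C1 and C8. The bromine and fluorine atoms themselves stand on the aryl ring, away from C3.

The structures of reactants and products were optimised once, at B3LYP-D3(BJ)/def2-SVP, and their harmonic frequencies come from that level too; which member has the lower, that is the more negative, reaction energy is said only for differences above 1.0 kcal/mol; either member's reaction energy is a difference between the separate, relaxed molecules of the two sides: right-hand side less left-hand side; the reaction energies compared come from the single level B3LYP-D3(BJ)/def2-SVP, for the gas phase; the conditions behind a free energy are an ideal gas at 1 atm for each molecule, and 298.15 K; a product that is one molecule has less free motion than the two reactants had, and only the free energy counts that loss of entropy.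

The 4-bromophenyl member's reaction energy in electronic energy amounts to -44.1 kcal/mol, the pentafluorophenyl member's to -43.1 kcal/mol, 1.0 kcal/mol from each other: no lower member is named.

The 4-bromophenyl member has a reaction energy of -27.0 kcal/mol in free energy, the pentafluorophenyl member one of -25.8 kcal/mol: the 4-bromophenyl member is lower in reaction energy by 1.2 kcal/mol.

Run the pentafluorophenyl member's reaction forwards and the 4-bromophenyl member's backwards, on paper: the energy of that exchange is the pentafluorophenyl member's reaction energy less the 4-bromophenyl member's.

The step from electronic energy to free energy changes the reaction energy of the 4-bromophenyl member by +17.1 kcal/mol and that of the pentafluorophenyl member by +17.3 kcal/mol; the difference was +1.0 kcal/mol and becomes +1.2 kcal/mol: a change of 0.2 kcal/mol.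

In this class, where 1,131 pairs of 621 reactions are counted, a reaction energy shifts by 17.4 kcal/mol in the median, a difference by 0.7 kcal/mol (sizes only); eight in ten differences change by 1.4 kcal/mol at most; for the 879 pairs that can be ranked in electronic energy, the ranking in free energy is the same in 802, reversed in none and too close to call in 77; this pair was itself counted.

On a further pair from this class, the difference in free energy can be put equal to the one in electronic energy, a rule that is off by 1.4 kcal/mol or less eight times out of ten; of the 879 ranked pairs the ranking survives in 802; one reaction energy alone shifts by 17.4 kcal/mol in the median, at least double the 0.7 kcal/mol of a difference; agreement between the two settings is counted; the accuracy of the harmonic treatment is a separate matter.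

The rule, applied to this pair, misses by 0.2 kcal/mol, within the 1.4 kcal/mol allowed; in electronic energy no lower member can be named, while in free energy the 4-bromophenyl member lies lower.

How often such an estimate holds was counted on some computed cases of the class; for further cases it may hold less often.

On the same geometries the more reliable ωB97M-V/def2-TZVP gives electronic reaction energies of -51.6 kcal/mol for the 4-bromophenyl member and -49.6 kcal/mol for the pentafluorophenyl member. By those values the 4-bromophenyl member has the lower reaction energy.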